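`C/[CH:7]=[CH:9]/[CH:4]=[CH2:5].C=C[CH:6]=[O:3]`

Groups on the reacting atoms, as drawn: a methyl group sits on C7, one end of the diene, and a vinyl group sits on C6, the carbonyl carbon of the other molecule. The reaction, with its labels: `C/[CH:7]=[CH:9]/[CH:4]=[CH2:5].C=C[CH:6]=[O:3]>>C=C[C@@H:6]1[C@H:7](C)[CH:9]=[CH:4][CH2:5][O:3]1`. The step drawn here, read from left to right, is a hetero-Diels-Alder reaction of a diene with a heterodienophile.

The diene is `[CH2:5]=[CH:4]/[CH:9]=[CH:7]/C`, a chain of four reacting carbons, C7, C9, C4 and C5, with the double bonds C7-C9 and C4-C5 joined through the single bond C9-C4. The methyl group and C4 stand on opposite sides of the C7-C9 double bond. C7, C9 and C4 each carry one hydrogen, and C5 is a bare methylene end with no substituent. The heterodienophile is `C=C[CH:6]=[O:3]`, acrolein, an aldehyde whose C6-O3 double bond is the reacting one. Its vinyl group on C6 is a bystander here: none of its bonds changes in this step.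

Two bonds form: C7-C6 joins the methyl-bearing end of the diene to the carbonyl carbon, and C5-O3 joins the methylene end to the oxygen. C6-O3, C7-C9 and C4-C5 each drop to a single bond, and C9-C4 rises to a double bond. At the saddle point the reacting atoms form a ring of six atoms, and this transition state is endo.

The product, `C=C[C@H:6]1[O:3][CH2:5][CH:4]=[CH:9][C@H:7]1C`, has a new six-membered ring of five carbons and one oxygen, with its one ring double bond at C9-C4. O3 now bears C5 and C6, C6 bears the vinyl group and one hydrogen, and C7 bears the methyl group and one hydrogen. C6 and C7 are both stereocentres, each drawn with a defined configuration.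

Geometries from B3LYP-D3(BJ)/def2-SVP; on them electronic energies in the gas phase, barriers from the separated molecules. +1.1 kcal/mol: by so much this step's barrier moves from M06-2X/def2-TZVP, 26.3 kcal/mol, to ωB97M-V/def2-TZVP, 27.4 kcal/mol. In its class, 638 steps computed alike, the same change comes to -0.2 kcal/mol in the median and to between -1.2 kcal/mol and +0.8 kcal/mol in eight of ten: this step lies over the upper end of that span. A small median move, -0.2 kcal/mol: on a next step of this class computed alike allow for 1.0 kcal/mol around the barrier at M06-2X/def2-TZVP with the median added: so near the sum came to the barrier at ωB97M-V/def2-TZVP in eight of ten or more of these steps. This step's own sum, 26.1 kcal/mol, misses its barrier at ωB97M-V/def2-TZVP by 1.3 kcal/mol: more than the allowance.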